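`[CH2:1]=[CH:6][CH:3]=[CH2:2].c1coc(C[CH:9]=[O:7])c1`

One group separates the two reactions: C1 of the diene carries hydrogen in one member and a methylsulfonyl group in the other. The hydrogen member is drawn as `[CH2:1]=[CH:6][CH:3]=[CH2:2].c1coc(C[CH:9]=[O:7])c1>>c1coc(C[C@@H:9]2[CH2:1][CH:6]=[CH:3][CH2:2][O:7]2)c1`, the methylsulfonyl member as `CS(=O)(=O)/[CH:1]=[CH:6]/[CH:3]=[CH2:2].c1coc(C[CH:9]=[O:7])c1>>CS(=O)(=O)[C@H:1]1[CH:6]=[CH:3][CH2:2][O:7][C@H:9]1Cc1ccco1`. The aldehyde `[O:7]=[CH:9]Cc1ccco1` is the partner in both. Two bonds form, C1-C9 and C2-O7, and they close a six-membered ring of C1, C6, C3, C2, O7 and C9. Within the diene unit, C6-C3 rises to a double bond, while C1-C6 and C3-C2 each drop to a single bond; C9-O7 drops to a single bond as well. The varied group sits directly on C1, an atom that gains a bond, and C2 lies at the opposite end of the diene.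

What does this one change do to the barrier? How long is the forming bond at C1 at the transition state, and how long the one at C2? How far has each bond come there, and where does the step end?

Throughout, the level is ωB97M-V/def2-TZVP//B3LYP-D3(BJ)/def2-SVP in the gas phase, the energies are given in electronic energy and a barrier is counted from the separated molecules, unless something else is named. In the calculation, from the hydrogen member to the methylsulfonyl member the barrier in electronic energy above the separated molecules at ωB97M-V/def2-TZVP//B3LYP-D3(BJ)/def2-SVP in the gas phase goes down by 1.8 kcal/mol, from 23.2 kcal/mol to 21.4 kcal/mol.

The transition states come next, beginning with the bond at the carbon that bears the group. For this carbon-carbon bond, C1-C9 at the transition state of the methylsulfonyl member, 2.08 Å, is longer than that bond at the transition state of the hydrogen member, 2.03 Å. Progress along a bond needs a measure, and here bond orders are Wiberg bond orders in the IAO basis, at B3LYP-D3(BJ)/def2-SVP. By that measure, the share of its change in bond order that C1-C9 has made at the transition state of the hydrogen member, 48%, and that at the transition state of the methylsulfonyl member, 47%, are about the same. The other new bond stands at the opposite end of the diene. For this carbon-oxygen bond, C2-O7 at the transition state of the hydrogen member, 2.04 Å, is longer than that bond at the transition state of the methylsulfonyl member, 1.95 Å. In bond order, the share of its change in bond order that C2-O7 has made at the transition state of the methylsulfonyl member, 42%, is larger than that at the transition state of the hydrogen member, 36%. Along the path as a whole, the transition state is central in both members.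

Each step ends in the drawn six-membered ring, and in the methylsulfonyl member the group stays on C1, the ring carbon next to C9. Between the two products, the reaction energy in electronic energy between the separate, relaxed molecules of the two sides at ωB97M-V/def2-TZVP//B3LYP-D3(BJ)/def2-SVP in the gas phase for the hydrogen member, -29.4 kcal/mol, is higher than that for the methylsulfonyl member, -30.5 kcal/mol. For comparison, the barrier in electronic energy above the separated molecules at B3LYP-D3(BJ)/def2-SVP in the gas phase for the methylsulfonyl member, 13.0 kcal/mol, is lower than that for the hydrogen member, 18.3 kcal/mol.

Does the C2-O7 distance at the transition state go along with the barrier here?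

In this pair the lower barrier in electronic energy above the separated molecules at ωB97M-V/def2-TZVP//B3LYP-D3(BJ)/def2-SVP in the gas phase goes with the shorter C2-O7 distance at the transition state.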